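`C[C@H:2]([O:7][CH:9]=[CH2:1])[C:3]#[C:8]CC#N`

We begin at the whiteboard with the ring of six reacting atoms: C1, C9, O7, C2, C3 and C8. Here is the step as drawn: `C[C@H:2]([O:7][CH:9]=[CH2:1])[C:3]#[C:8]CC#N>>C[CH:2]=[C:3]=[C:8](CC#N)[CH2:1][CH:9]=[O:7]`. Let us walk round that ring on the left-hand side. C1 and C9 are the two carbons of a vinyl group, C9 is joined to O7, and O7 is joined to C2. C2 carries a methyl group, a hydrogen and the alkyne carbon C3. C3 is triple-bonded to C8, and C8 carries the chain that ends in the cyano group. Now the right-hand side: C1-C8 forms and O7-C2 breaks. C9-O7 rises to a double bond, which gives an aldehyde. C1-C9 drops to a single bond, and C2-C3 rises to a double bond. C3-C8 is drawn triple on the left and double on the right, and C2, C3 and C8 make up the allene.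

As drawn, from left to right, this step is a propargyl Claisen-type [3,3]-sigmatropic rearrangement to an allene. In the computed transition state, the group on the carbon losing its bond to oxygen is pseudo-equatorial: seen along the breaking bond, it lies farther than that carbon's hydrogen from the carbon beyond the oxygen; the pseudo-axial arrangement was not computed, so this barrier is that of the pseudo-equatorial arrangement alone and is not shown to be the reaction's lowest.

Two questions go on the board. How high is the saddle point that carries these six atoms from one side to the other? And what becomes of that height as we pass from one kind of energy to the next?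

What follows is electronic energy at ωB97M-V/def2-TZVP on geometries from B3LYP-D3(BJ)/def2-SVP in the gas phase wherever nothing else is named, with each barrier counted from the reactant at its lowest located minimum. The calculation gives a 30.6 kcal/mol barrier in electronic energy above the reactant at its lowest located minimum at ωB97M-V/def2-TZVP//B3LYP-D3(BJ)/def2-SVP in the gas phase. Zero-point energy is the next term on the board, and with it we have a 28.9 kcal/mol barrier in electronic energy with zero-point energy above the reactant at its lowest located minimum at ωB97M-V/def2-TZVP//B3LYP-D3(BJ)/def2-SVP in the gas phase. Going from electronic energy to electronic energy with zero-point energy at B3LYP-D3(BJ)/def2-SVP in the gas phase lowers the barrier, counted from the reactant at its lowest located minimum, by 1.7 kcal/mol. Enthalpy comes next, with a 28.6 kcal/mol barrier in enthalpy above the reactant at its lowest located minimum at ωB97M-V/def2-TZVP//B3LYP-D3(BJ)/def2-SVP in the gas phase. Going from electronic energy to enthalpy at B3LYP-D3(BJ)/def2-SVP in the gas phase lowers the barrier, counted from the reactant at its lowest located minimum, by 2.0 kcal/mol. Then we turn to free energy, where the harmonic treatment brings us to a 30.4 kcal/mol barrier in free energy (harmonic, 1 atm) above the reactant at its lowest located minimum at ωB97M-V/def2-TZVP//B3LYP-D3(BJ)/def2-SVP in the gas phase. Going from electronic energy to free energy (harmonic, 1 atm) at B3LYP-D3(BJ)/def2-SVP in the gas phase moves the barrier, counted from the reactant at its lowest located minimum, by 0.2 kcal/mol, which counts as about the same. Treating the low modes after Grimme, we arrive at a 29.8 kcal/mol barrier in free energy (low modes after Grimme, 1 atm) above the reactant at its lowest located minimum at ωB97M-V/def2-TZVP//B3LYP-D3(BJ)/def2-SVP in the gas phase. Going from electronic energy to free energy (low modes after Grimme, 1 atm) at B3LYP-D3(BJ)/def2-SVP in the gas phase moves the barrier, counted from the reactant at its lowest located minimum, by 0.8 kcal/mol, which counts as about the same.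

One term remains. The standard state of a free energy for a dissolved species is the reference concentration, chosen by convention, at which each species is taken to stand when that free energy is quoted. Passing to that standard state, the harmonic treatment gives a 30.4 kcal/mol barrier in free energy (harmonic, 1 M) above the reactant at its lowest located minimum at ωB97M-V/def2-TZVP//B3LYP-D3(BJ)/def2-SVP in the gas phase. The treatment of low modes after Grimme gives a 29.8 kcal/mol barrier in free energy (low modes after Grimme, 1 M) above the reactant at its lowest located minimum at ωB97M-V/def2-TZVP//B3LYP-D3(BJ)/def2-SVP in the gas phase.

Where does the step lead? The step has a reaction energy of -21.7 kcal/mol in electronic energy between the minima at the two ends of the path at ωB97M-V/def2-TZVP//B3LYP-D3(BJ)/def2-SVP in the gas phase. We also write down a reaction energy of -23.7 kcal/mol in electronic energy between the minima at the two ends of the path at B3LYP-D3(BJ)/def2-SVP in the gas phase.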